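`CCC[C:2]1=[CH:9][C@@H:7](C)[O:1][C:6](=O)[CH2:4]1`

Two ring bonds have to break, C4-C6 and C7-O1, and the four remaining changes are changes of bond order around the ring: C4-C2 rises to a double bond, C9-C7 rises to a double bond, O1-C6 rises to a double bond, and C2-C9 drops to a single bond. The reactant, `CCC[C:2]1=[CH:9][C@@H:7](C)[O:1][C:6](=O)[CH2:4]1`, is a cyclic ester with a six-membered ring. Starting from the ring oxygen O1, the ring runs through C6, C4, C2, C9 and C7, and C7 is bonded back to O1. C6 is the carbonyl carbon: it bears an exocyclic oxygen atom and stands between O1 and C4. C4 is a methylene group between that carbonyl carbon and C2. The ring double bond joins C2, which carries a propyl group, to C9, which carries one hydrogen atom. C7 is a stereocentre, with a methyl group and a hydrogen atom, and it stands between C9 and O1. The ring opens into two molecules. One is carbon dioxide, `O=[C:6]=[O:1]`, built from C6, O1 and the exocyclic oxygen atom of the carbonyl group. The other is the diene `CCC[C:2](/[CH:9]=[CH:7]\C)=[CH2:4]`, whose four-carbon backbone runs C4, C2, C9, C7. In this diene C4 is a terminal methylene group, and C2 still carries the propyl group, now as an internal carbon of the diene. C9 still carries its hydrogen atom. C7 carries the methyl group and its hydrogen atom, has no oxygen neighbour, and is no longer a stereocentre. As drawn, C2 and the methyl group stand on the same side of the double bond between C9 and C7.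

For this reaction's class there is a card, counted over 55 reactions that we computed ourselves; as drawn, each is a retro-hetero-Diels-Alder loss of carbon dioxide from a 3,6-dihydro-2-pyranone to a diene, and each has a path that joins its two ends; all of them are computed here along the path that forms the new stereogenic double bond in the (Z) form, and start from a 3,6-dihydro-2-pyranone with groups at position 6 and on the double bond. Energies are electronic energies at ωB97M-V/def2-TZVP//B3LYP-D3(BJ)/def2-SVP in the gas phase; a barrier counts from the minimum at the reactant end of the path. From 42.1 kcal/mol to 50.2 kcal/mol run the middle eight tenths of the card's barriers; the median of all is 46.4 kcal/mol. The card's test on itself: each member is left out in turn and given the median of the others; the mean absolute error is 2.9 kcal/mol, and 31% of the estimates lie within two kcal/mol. This reaction's own estimate, made without it, is 46.5 kcal/mol. Its calculated barrier is 46.4 kcal/mol. Among the card's barriers this one lies inside the span that holds eight of ten. The estimate came out 0.1 kcal/mol too high, a miss smaller than the card's mean error of 2.9 kcal/mol. At the saddle point, for C4-C6 the card's middle eight tenths run from 1.72 Å to 1.79 Å, the card's estimate is 1.76 Å, the calculated length 1.74 Å; for C7-O1 the card's middle eight tenths run from 2.19 Å to 2.29 Å, the card's estimate is 2.25 Å, the calculated length 2.28 Å. As judged by how far its bonds have changed, the saddle point is central.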